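`C=C/[CH:9]=[N+:5](/C)[CH2-:7].c1ccc([C:8]#[CH:2])nc1>>C=C[C@@H:9]1[N:5](C)[CH2:7][C:8](c2ccccn2)=[CH:2]1`

`C=C/[CH:9]=[N+:5](/C)[CH2-:7].CO[C:8]#[CH:2]>>C=C[C@H:9]1[N:5](C)[CH2:7][C:8](OC)=[CH:2]1`

One class holds both reactions shown: taken from left to right as drawn, either one is a 1,3-dipolar cycloaddition of an azomethine ylide to an alkyne.

Same in both reactions: the left-hand side holds the azomethine ylide, with C9 double-bonded to N5, a formal positive charge on N5 and a formal negative charge on C7, plus a terminal alkyne whose triple bond is C2-C8, with the hydrogen on C2. The right-hand side is one molecule, a five-membered ring of N5, C7, C8, C2 and C9, with no formal charges. Two bonds are new there: C9-C2 and C7-C8. C9-N5 drops to a single bond. C2-C8 is a double bond on the right-hand side, so one of its three bonds is gone, and it now lies inside the ring. The changed group is the one on C8. In the 2-pyridyl member it's a pyridine ring joined through the carbon next to its nitrogen; in the methoxy member it's a methoxy group joined through its oxygen. On the left-hand side that group stands directly on the alkyne carbon C8. On the right-hand side it stands on the ring carbon C8, again directly on an atom whose bonds change, with C7 and C2 as its ring neighbours.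

A reaction energy is, for both members, the difference between the separate, relaxed molecules of the two sides, left-hand side subtracted from right-hand side; the structures of reactants and products were optimised once, in the gas phase, and both media use them; which member has the lower, that is the more negative, reaction energy is said only for differences above 1.0 kcal/mol; the reaction energies compared are electronic ones, from the single level B3LYP-D3(BJ)/def2-SVP.

In the gas phase the 2-pyridyl member shows a reaction energy of -81.2 kcal/mol, the methoxy member one of -87.5 kcal/mol: a difference of 6.3 kcal/mol, and the methoxy member lies lower.

The 2-pyridyl member has a reaction energy of -76.4 kcal/mol in a conductor-like polarizable continuum model of acetonitrile, the methoxy member one of -82.8 kcal/mol; the two differ by 6.4 kcal/mol, with the methoxy member the lower.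

Subtracting the 2-pyridyl member's reaction energy from the methoxy member's gives the energy of a formal exchange: the methoxy member's reaction forwards, the 2-pyridyl member's backwards.

As the medium changes, the 2-pyridyl member's reaction energy shifts by +4.8 kcal/mol, the methoxy member's by +4.7 kcal/mol: the difference goes from -6.3 kcal/mol to -6.4 kcal/mol, a change of 0.1 kcal/mol.

From 374 reactions of this class 545 pairs were formed and counted: the median shift of a reaction energy is 4.2 kcal/mol in size, the median change of a difference 0.8 kcal/mol; eight in ten differences change by 1.5 kcal/mol or less; of 468 pairs with a lower member in the gas phase, that member is still the lower in the conductor-like model of acetonitrile in 444, the other one in none, and the call is too close in 24; that count includes this pair.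

If a further pair from the class is to be judged, take the difference in the conductor-like model of acetonitrile to be its value in the gas phase: within 1.5 kcal/mol of that value eight times out of ten; in 444 of the 468 ranked pairs the lower member stays the same; for a single reaction energy the median shift is 4.2 kcal/mol, two times the difference's 0.8 kcal/mol or more; the accuracy of the continuum model is not what these counts test.

This pair: a change of 0.1 kcal/mol in the difference, within the 1.5 kcal/mol that covers eight pairs in ten; the ranking is the same both times: the methoxy member lies lower in the gas phase and in the conductor-like model of acetonitrile.

How often such an estimate holds was counted on some computed cases of the class; for further cases it may hold less often.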